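Which bonds change in the step `C[Se@@:4]([CH2:8][C:3](C(F)(F)C(F)(F)F)=[CH2:2])=[O:7]>>C[Se:4][O:7][CH2:2][C:3](C(F)(F)C(F)(F)F)=[CH2:8]`, and what sits at its reacting atoms? The answer starts at the selenium of the reactant, `C[Se@@:4]([CH2:8][C:3](C(F)(F)C(F)(F)F)=[CH2:2])=[O:7]`: Se4 carries a methyl group, the oxygen O7 and the methylene carbon C8. C8 is joined to C3, and C3 bears a pentafluoroethyl group and a double bond to the methylene end C2. As drawn, from left to right, this step is a [2,3]-sigmatropic rearrangement of an allylic sulfoxide or selenoxide (the Mislow-Evans type). The reactant is an allylic selenoxide, with Se4 on the allyl unit of C8, C3 and C2. The product, `C[Se:4][O:7][CH2:2][C:3](C(F)(F)C(F)(F)F)=[CH2:8]`, is a chain in which the methyl group stands on Se4, Se4 on O7 and O7 on C2. The new bond C2-O7 forms, and C8-Se4 breaks. C2-C3 drops to a single bond, C3-C8 rises to a double bond, and Se4-O7 drops to a single bond. C8 is now the methylene end of the double bond, and the pentafluoroethyl group stands on its neighbour C3. At the saddle point the reacting atoms form a ring of five atoms: Se4, O7, C2, C3 and C8. The geometries are those optimised in the gas phase, and a solvent model enters by single-point energies on them; every barrier here is an electronic energy at B3LYP-D3(BJ)/def2-SVP; the zero of every barrier is the reactant at its lowest located minimum. The barrier of this step is 7.2 kcal/mol in the gas phase, 8.8 kcal/mol in a conductor-like polarizable continuum model of acetonitrile; that makes a shift of +1.6 kcal/mol. With 157 steps of this class counted, the shift of the barrier has +2.8 kcal/mol as its median and +1.9 kcal/mol to +3.4 kcal/mol as the span of eight in ten; this step, itself counted, lies below that span. Where a further step of this class comes in, the barrier in the gas phase plus 2.8 kcal/mol serves as the estimate of the one in the conductor-like model of acetonitrile; that estimate has a margin of 0.9 kcal/mol, the span's greatest distance from the median; the margin is as wide as the shift scatters in the class and says nothing of a model's accuracy. On the present step 7.2 kcal/mol plus 2.8 kcal/mol comes out at 10.0 kcal/mol, and the calculation in the conductor-like model of acetonitrile has 8.8 kcal/mol, a distance of 1.2 kcal/mol, outside the margin; with nothing added the gap would be 1.6 kcal/mol.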